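`CC(=O)[C@@:1]12[CH:3]=[CH:4][C@@H:10]([CH2:6][CH2:8]1)[C:11](C#N)=[C:5]2C#N`

Two bonds have to be broken in this step, C1-C8 and C10-C6, and the reaction as drawn is `CC(=O)[C@@:1]12[CH:3]=[CH:4][C@@H:10]([CH2:6][CH2:8]1)[C:11](C#N)=[C:5]2C#N>>CC(=O)[c:1]1[cH:3][cH:4][cH:10][c:11](C#N)[c:5]1C#N.[CH2:6]=[CH2:8]`. The step drawn here, read from left to right, is a retro-Diels-Alder loss of an alkene from a bicyclooctadiene to an arene. The reactant, `CC(=O)[C@@:1]12[CH:3]=[CH:4][C@@H:10]([CH2:6][CH2:8]1)[C:11](C#N)=[C:5]2C#N`, has C1 and C10 as its bridgehead carbons, and three bridges span them. One bridge runs through C3 and C4, which are joined by a drawn double bond and carry one hydrogen each. A second runs through C5 and C11, also joined by a drawn double bond, and each of these two carbons carries a cyano group. The third bridge is a pair of methylene carbons, with C8 attached to C1 and C6 attached to C10. Of the two bridgeheads, C1 carries an acetyl group and C10 carries a hydrogen. Cleaving C1-C8 and C10-C6 sets the third bridge free as a separate molecule, ethene, `[CH2:6]=[CH2:8]`, in which C6-C8 rises to a double bond. The carbons C1, C3, C4, C10, C11 and C5 already form one ring in the reactant, and that ring is the arene of `CC(=O)[c:1]1[cH:3][cH:4][cH:10][c:11](C#N)[c:5]1C#N`. Around it, the acetyl group and the two cyano groups occupy three consecutive positions, with C5 next to C1, and C3, C4 and C10 fill the remaining positions. No pair of atoms that stands unbonded in the reactant is joined by a bond on the product side, and one molecule gives two.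
Each reaction energy is taken between the separate, relaxed molecules of the two sides; the energies are electronic, in the gas phase; both levels are run on one set of geometries, from B3LYP-D3(BJ)/def2-SVP. This step's reaction energy reads 2.1 kcal/mol at M06-2X/def2-TZVP and 5.4 kcal/mol at ωB97M-V/def2-TZVP; the shift is +3.3 kcal/mol. Over 149 counted steps of this class, the same change of level shifts the reaction energy by +3.3 kcal/mol in the median, by +2.9 kcal/mol to +3.8 kcal/mol in eight of ten; this step is among those counted and lies inside that span. Given a further step of the class, add 3.3 kcal/mol to its reaction energy at M06-2X/def2-TZVP to estimate the one at ωB97M-V/def2-TZVP, give or take 0.5 kcal/mol, as far as that span reaches from the median; what the margin covers is the shift's spread among the counted steps, not the error of either level. On this step 2.1 kcal/mol plus 3.3 kcal/mol gives 5.4 kcal/mol, which is the value computed at ωB97M-V/def2-TZVP to the tenth.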